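`C[Si](C)(C)/[CH:7]=[CH:5]/[CH2:2][B:9](Cl)Cl>>C[Si](C)(C)[C@H:7]([CH:5]=[CH2:2])[B:9](Cl)Cl`

`CCO/[CH:7]=[CH:5]/[CH2:2][B:9](Cl)Cl>>CCO[C@@H:7]([CH:5]=[CH2:2])[B:9](Cl)Cl`

As drawn, from left to right, either reaction is a 1,3-borotropic shift of an allylboron compound.

A single group separates the two structures: the substituent on C7, which is a trimethylsilyl group in the trimethylsilyl member, joined to C7 through silicon, and an ethoxy group in the ethoxy member, joined to C7 through oxygen. The remainder of the drawing is common to both. Each reactant is a three-carbon chain, C2, C5 and C7, with a double bond between C5 and C7 and a methylene end at C2. That methylene carbon carries B9, a boron atom with two chlorine atoms on it and three bonds in all, and each of C5 and C7 carries one hydrogen. In both reactions the B9-C7 bond forms and the B9-C2 bond breaks. In the same step C5-C7 drops to a single bond and C2-C5 rises to a double bond. The varied group stands directly on a reacting atom: C7 is the carbon that receives boron. Each product has a terminal vinyl unit, C5 and C2, attached to C7, and C7 now bears hydrogen, the dichloroboron unit, the varied group and that vinyl unit, four different substituents that make it a stereocentre.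

Which barrier is the lower is said only for gaps over 1.0 kcal/mol; the geometries come from B3LYP-D3(BJ)/def2-SVP for both kinds of energy, the harmonic frequencies from the same level; both members' barriers are counted from the reactant at its lowest located minimum; the barriers are given at B3LYP-D3(BJ)/def2-SVP, in the gas phase, all of them; for the free energies every molecule counts as an ideal gas at 1 atm and 298.15 K.

The trimethylsilyl member's barrier stands at 21.2 kcal/mol and the ethoxy member's at 28.6 kcal/mol in electronic energy, a gap of 7.4 kcal/mol with the trimethylsilyl member as the lower.

The barriers in free energy are 23.8 kcal/mol for the trimethylsilyl member and 30.7 kcal/mol for the ethoxy member: the two lie 6.9 kcal/mol apart, and the trimethylsilyl member has the lower barrier.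

The trimethylsilyl member's barrier moves by +2.6 kcal/mol from electronic energy to free energy, the ethoxy member's by +2.1 kcal/mol; the ethoxy member's barrier less the trimethylsilyl member's makes a gap of +7.4 kcal/mol before the change and of +6.9 kcal/mol after, a move of 0.5 kcal/mol.

Among 90 counted pairs that 91 reactions of the class form, 2.5 kcal/mol is the median size of a barrier's move and 0.6 kcal/mol that of a gap's; eight of ten gaps move by 1.0 kcal/mol or less; the order that is called in electronic energy, in 56 pairs, stands in free energy in 52, is turned round in none and is too close to call in 4; this pair is one of those counted.

When a further pair of the class is taken up, carry the gap over from electronic energy to free energy unchanged and allow 1.0 kcal/mol, which covers eight cases of ten; the barriers themselves move at least twice as far: 2.5 kcal/mol in the median against 0.6 kcal/mol; these numbers are on the change of the kind of energy alone, not on how true the harmonic treatment is.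

This pair's own move of the gap, 0.5 kcal/mol, lies within the 1.0 kcal/mol that covers eight cases of ten; and the order stands: the lower barrier is the trimethylsilyl member's in electronic energy and in free energy.

How often such an estimate holds was counted on some computed cases of the class; for further cases it may hold less often.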